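Start with the ring of five atoms in which the bonds change, and read it off the reaction as drawn: `C[Si](C)(C)[N:5]=[N+:4]=[N-:6].c1coc([C:9]#[CH:8])n1>>C[Si](C)(C)[n:5]1[n:4][n:6][c:9](-c2ncco2)[cH:8]1`. N5, N4 and N6 are the azide chain, with the trimethylsilyl group on N5. C8 and C9 are the alkyne, with hydrogen on C8 and the oxazole ring on C9. The new bonds are N5-C8 and N6-C9, and they close the ring. In the azide, N5-N4 and N4-N6 are drawn as double bonds; in the product they are bonds of the new ring. In the alkyne, C8-C9 is drawn as a triple bond; in the product it is a ring bond too.

As drawn, from left to right, this step is a 1,3-dipolar cycloaddition of an azide to an alkyne.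

How high is the barrier on the way there, and how many numbers can claim that name? What moves when you change the kind of energy, and what moves when you change the level?

You need a convention for the numbers: unless the sentence names something else, read every energy as electronic energy at ωB97M-V/def2-TZVP on geometries from B3LYP-D3(BJ)/def2-SVP in the gas phase and every barrier as measured from the separated molecules. On that footing the calculation gives a 20.7 kcal/mol barrier in electronic energy above the separated molecules at ωB97M-V/def2-TZVP//B3LYP-D3(BJ)/def2-SVP in the gas phase.

Now take the kinds of energy one at a time. What about zero-point energy? You arrive at a 21.2 kcal/mol barrier in electronic energy with zero-point energy above the separated molecules at ωB97M-V/def2-TZVP//B3LYP-D3(BJ)/def2-SVP in the gas phase. And enthalpy? Here the saddle point stands at a 21.0 kcal/mol barrier in enthalpy above the separated molecules at ωB97M-V/def2-TZVP//B3LYP-D3(BJ)/def2-SVP in the gas phase. Free energy comes next, and you read a 32.7 kcal/mol barrier in free energy (harmonic, 1 atm) above the separated molecules at ωB97M-V/def2-TZVP//B3LYP-D3(BJ)/def2-SVP in the gas phase. Put as a shift, the barrier, counted from the separated molecules, rises by 12.0 kcal/mol when free energy (harmonic, 1 atm) takes the place of electronic energy at B3LYP-D3(BJ)/def2-SVP in the gas phase.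

The treatment of low modes after Grimme gives each vibration an entropy between that of a harmonic oscillator and that of a free rotor, closer to the rotor the softer the vibration, while zero-point energy and enthalpy stay harmonic. With that treatment you find a 34.4 kcal/mol barrier in free energy (low modes after Grimme, 1 atm) above the separated molecules at ωB97M-V/def2-TZVP//B3LYP-D3(BJ)/def2-SVP in the gas phase.

What does the standard state do? The calculation has a 30.8 kcal/mol barrier in free energy (harmonic, 1 M) above the separated molecules at ωB97M-V/def2-TZVP//B3LYP-D3(BJ)/def2-SVP in the gas phase, and beside it a 32.5 kcal/mol barrier in free energy (low modes after Grimme, 1 M) above the separated molecules at ωB97M-V/def2-TZVP//B3LYP-D3(BJ)/def2-SVP in the gas phase.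

Now keep the geometries and change the level. Side by side, the barrier in electronic energy above the separated molecules in the gas phase, always with the saddle point and the minima on both sides as optimised at B3LYP-D3(BJ)/def2-SVP, comes to 15.8 kcal/mol at B3LYP-D3(BJ)/def2-SVP, 15.3 kcal/mol at PBE0-D3(BJ)/def2-SVP, 19.4 kcal/mol at ωB97X-D/def2-SVP and 20.7 kcal/mol at ωB97M-V/def2-TZVP. Take the hybrid functionals against the geometry's own level: from B3LYP-D3(BJ)/def2-SVP to PBE0-D3(BJ)/def2-SVP//B3LYP-D3(BJ)/def2-SVP the barrier, counted from the separated molecules, moves by 0.5 kcal/mol: the two values count as about the same; both barriers are in electronic energy in the gas phase. Then comes the next one: from B3LYP-D3(BJ)/def2-SVP to ωB97X-D/def2-SVP//B3LYP-D3(BJ)/def2-SVP the barrier, counted from the separated molecules, rises by 3.6 kcal/mol; both barriers are in electronic energy in the gas phase.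

Where does the step lead? The path shows a reaction energy of -62.3 kcal/mol in electronic energy between the minima at the two ends of the path at B3LYP-D3(BJ)/def2-SVP in the gas phase. The step has a reaction energy of -66.0 kcal/mol in electronic energy between the minima at the two ends of the path at ωB97M-V/def2-TZVP//B3LYP-D3(BJ)/def2-SVP in the gas phase.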